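The question is what happens to the bonds in `c1ccc([C:4]#[N+:2][S-:7])cc1.[CH:9]#[CH:6]>>c1ccc(-[c:4]2[n:2][s:7][cH:6][cH:9]2)cc1` and what the step costs.

C4 carries a phenyl group and is triply bonded to N2. N2 also bears S7, with the formal positive charge on N2 and the formal negative charge on S7. C6 and C9 are joined by a triple bond, and each carries one hydrogen and no other group. Partner A is `[S-:7][N+:2]#[C:4]c1ccccc1`, which bears N2, C4 and S7, and partner B is `[CH:9]#[CH:6]`, which bears C6 and C9. Two bonds form, C4-C9 and S7-C6. The ring of the product holds five atoms.

The forecaster reasoned that partner A would be a reactive species with a small frontier gap. It reasoned that the barrier above the complex should follow from that gap. The forecaster argued that carbon-carbon bond formation should run ahead of bond formation to a heavy, polarizable sulfur. It reasoned that orbital overlap at S7 would develop late. The forecaster expected C4-C9 to be further along than S7-C6 at the transition state, and it guessed a length for each of the two.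

Now the geometry of the saddle point. The optimised structure has C4-C9 at 2.28 Å and S7-C6 at 2.77 Å at the transition state. The forecast of 2.25 Å for C4-C9 was 0.03 Å too short, which counts as a hit. The forecast of 2.55 Å for S7-C6 was 0.22 Å too short. The finished ring then has C4-C9 at 1.44 Å at the product end of the path and S7-C6 at 1.72 Å.

Distances alone leave open how much bonding has developed, and for that measure the bond orders are of Wiberg's kind, in the IAO basis and the charges are IAO charges, at B3LYP-D3(BJ)/def2-SVP. The saddle point has C4-C9 with a bond order of 0.24 at the transition state and S7-C6 with a bond order of 0.22. The two multiple bonds of the partners show C4-N2 with a bond order of 2.15 and C9-C6 with a bond order of 2.70. C4-C9 has covered 20% of the way to its product bond order, and S7-C6 has covered 18% of the way to its product bond order. The blind forecast that C4-C9 would be further along than S7-C6 at the transition state does not hold: at the transition state, C4-C9 and S7-C6 are about equally far along. The two forming bonds have made 19% of their change in bond order on average at the transition state, and this is an early transition state. Along the path the bonds change in one stage.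

How does the motion across the saddle point divide between the forming bonds? The structure has a single imaginary frequency of 386i cm-1, and of the stretching of the two forming bonds in the imaginary mode, C4-C9 makes up 77%.

Which partner gives electrons? Partner A has given up 0.04 e of charge at the transition state, and partner B has taken up 0.04 e of charge at the transition state. On the sulfur atom, the path runs from S7 with a charge of -0.10 e at the reactant end of the path to S7 with a charge of 0.03 e at the transition state.

That leaves the energy of the step. In what follows, unless something else is named, an energy here is an electronic energy at ωB97M-V/def2-TZVP on geometries from B3LYP-D3(BJ)/def2-SVP in the gas phase, and a barrier is counted from the complex of the two partners. The calculation gives a barrier of 15.3 kcal/mol in electronic energy above the complex of the two partners at ωB97M-V/def2-TZVP//B3LYP-D3(BJ)/def2-SVP in the gas phase. The blind forecast of 12.0 kcal/mol for the barrier in electronic energy above the complex of the two partners at ωB97M-V/def2-TZVP//B3LYP-D3(BJ)/def2-SVP in the gas phase was 3.3 kcal/mol too low. The step closes with a -83.1 kcal/mol reaction energy in electronic energy between the minima at the two ends of the path at ωB97M-V/def2-TZVP//B3LYP-D3(BJ)/def2-SVP in the gas phase.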